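`CS[C:1](=[S:6])[O:8][CH2:2][CH2:3]CC#N>>CS[C:1]([SH:6])=[O:8].N#CC[CH:3]=[CH2:2]`

`CS[C:1](=[S:6])[O:8][CH2:2][CH2:3]C=O>>CS[C:1]([SH:6])=[O:8].O=C[CH:3]=[CH2:2]`

The two reactions drawn here belong to one class: read from left to right, each is a Chugaev elimination.

In the cyanomethyl member and the formyl member alike, the reacting core is a xanthate ester: a methylthio group and the thione sulfur S6 stand on the thiocarbonyl carbon C1, and C1 is joined through the ester oxygen O8 to the methylene carbon C2, which is bonded to C3. H3 is a hydrogen on C3. In both members H3 passes from C3 to S6: the H3-S6 bond forms, the H3-C3 bond breaks, and the C2-O8 bond breaks in the same step. C3-C2 rises to a double bond, O8-C1 rises to a double bond, and C1-S6 drops to a single bond. The reacting atoms H3, S6, C1, O8, C2 and C3 form a ring of six atoms at the transition state.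

One group is changed, and it sits directly on C3, an atom that gives up H3 and becomes one end of the new double bond. The cyanomethyl member has a methylene bearing a cyano group there, and the formyl member has an aldehyde group. Either group stands outside the ring of reacting atoms. One product is common to both members: the methyl dithiocarbonate with the former H3 on S6. The other is an alkene built on C2 and C3 with the group still on C3: allyl cyanide from the cyanomethyl member, acrolein from the formyl member.

The kind of energy and the level stay the same throughout: electronic energy, at B3LYP-D3(BJ)/def2-SVP; the zero of both barriers is the reactant at its lowest located minimum; gaps of 1.0 kcal/mol or less are left uncalled; the energies in both media rest on the geometries optimised in the gas phase. For the cyanomethyl member the barrier in the gas phase is 41.0 kcal/mol, for the formyl member it is 35.1 kcal/mol: the two lie 5.9 kcal/mol apart, and the formyl member has the lower barrier. In a conductor-like polarizable continuum model of toluene the barrier is 40.4 kcal/mol for the cyanomethyl member and 35.1 kcal/mol for the formyl member; the formyl member's is the lower by 5.3 kcal/mol. Between the gas phase and the conductor-like model of toluene the two barriers move by -0.6 kcal/mol (the cyanomethyl member) and 0.0 kcal/mol (the formyl member); the formyl member's barrier less the cyanomethyl member's makes a gap of -5.9 kcal/mol before the change and of -5.3 kcal/mol after, a move of 0.6 kcal/mol. Taking the counted pairs of the class together, 75 pairs of 92 reactions, a gap moves by 0.3 kcal/mol in the median where a barrier moves by 0.8 kcal/mol (sizes alone), and by 0.6 kcal/mol or less in eight pairs of ten; where the gap is called in the gas phase, in 56 pairs, the order holds in the conductor-like model of toluene in 51, turns in none and is too close to call in 5; this pair is one of those counted. When a further pair of the class is taken up, the gap in the conductor-like model of toluene is usually found within 0.6 kcal/mol of the gap in the gas phase; a single barrier is another matter: its median move, 0.8 kcal/mol, is at least twice the gap's, 0.3 kcal/mol; how true the continuum model is lies outside these numbers. This pair's own move of the gap, 0.6 kcal/mol, lies within the 0.6 kcal/mol that covers eight cases of ten; the formyl member has the lower barrier in the gas phase and in the conductor-like model of toluene alike: the order holds.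

How often such an estimate holds was counted on some computed cases of the class; for further cases it may hold less often.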